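What happens at the reacting atoms when these two molecules meet, and how high is the barrier?

Start with what sits on those atoms in the drawing: `COC(=O)Oc1cccc([C:1]#[N+:6][S-:7])c1.Cl[C:4]#[CH:5]>>COC(=O)Oc1cccc(-[c:1]2[n:6][s:7][cH:5][c:4]2Cl)c1`. As drawn, from left to right, this step is a 1,3-dipolar cycloaddition of a nitrile sulfide to an alkyne.

Take the nitrile sulfide. Its two reacting ends are C1 and S7, joined through N6. C1 is triple-bonded to N6 and carries a benzene ring as its one other substituent. N6 bears the formal positive charge and S7 the formal negative charge, and S7 stands at the end of the chain. On the benzene ring, in the meta position relative to C1, sits a methyl carbonate group, attached through its oxygen.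

The partner is an alkyne with one substituent at each end: C4 carries a chlorine atom, C5 a hydrogen atom, and a triple bond joins them.

Two bonds form. C1-C4 links the carbon bearing the benzene ring to the carbon bearing chlorine, and S7-C5 links the sulfur to the carbon bearing hydrogen. The product is an isothiazole, a ring of five atoms holding one nitrogen, one sulfur and three carbons. C1-N6 and C4-C5, each triple as drawn in the reactants, are bonds of that ring in the product, and its drawing carries no formal charges.

Each barrier stands above the separated molecules; the level is B3LYP-D3(BJ)/def2-SVP throughout, and the kind of energy is electronic; every structure stays as optimised in the gas phase; a solvent model changes the energy alone. For this step the calculation gives a barrier of 8.0 kcal/mol in the gas phase and of 9.1 kcal/mol in a conductor-like polarizable continuum model of toluene: a change of +1.1 kcal/mol. Among the steps counted for the class, 413 in all, the barrier shifts by a median of +1.3 kcal/mol, in eight of ten steps by +1.0 kcal/mol to +2.0 kcal/mol; this step belongs to those counted and lies within that span. Should a further step of the class come up, add 1.3 kcal/mol to the value in the gas phase, and the result estimates that step's barrier in the conductor-like model of toluene, in most cases within 0.7 kcal/mol, the farthest that the span runs from its median; that margin is on the change of medium alone; the margin of this class is larger than half of its median shift (0.7 kcal/mol against 1.3 kcal/mol): in eight of ten counted steps the barrier shifts the same way, by +1.0 kcal/mol at one end and +2.0 kcal/mol at the other. On the present step 8.0 kcal/mol plus 1.3 kcal/mol comes out at 9.3 kcal/mol; in the conductor-like model of toluene the calculation finds 9.1 kcal/mol, a distance of 0.2 kcal/mol, inside the margin; with nothing added the gap would be 1.1 kcal/mol.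

How often such an estimate holds was counted on some computed cases of the class; for further cases it may hold less often.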